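On the left of `[CH:9]#[N+:4][CH2-:3].FC(F)(F)[C:8](C1CC1)=[O:7]>>FC(F)(F)[C@@:8]1(C2CC2)[CH:9]=[N:4][CH2:3][O:7]1`, the carbonyl carbon C8 carries a trifluoromethyl group and a cyclopropyl ring, bears no hydrogen, and is double-bonded to O7, which has no other neighbour. In the other molecule a chain of three atoms runs from C9, which bears one hydrogen, through N4 with its formal plus charge to C3, a methylene end with a formal minus charge.

The step drawn here, read from left to right, is a 1,3-dipolar cycloaddition of a nitrile ylide to a carbonyl group.

Partner A is `[CH:9]#[N+:4][CH2-:3]`, which bears C3, N4 and C9, and partner B is `[O:7]=[C:8](C1CC1)C(F)(F)F`, which bears O7 and C8. Two bonds form, C9-C8 and C3-O7, and none is drawn as breaking. C8-O7 drops to a single bond, and N4-C9 drops from a triple to a double bond. O7 ends up between C8 and C3, and N4 between C9 and C3. The product contains a five-membered ring, next to the cyclopropyl ring, which stays unopened. Does one passage carry both new bonds, or does an intermediate stand between them? Which bond comes first, and what does each partner contribute?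

In the calculation, the path has a single stage. The optimised saddle point has C9-C8 at 2.09 Å and C3-O7 at 2.48 Å at the transition state. At the close of the path stand C9-C8 at 1.53 Å at the product end of the path and C3-O7 at 1.43 Å.

Now the bonds themselves, where charges are IAO charges and bond orders are Wiberg bond orders in the IAO basis, at B3LYP-D3(BJ)/def2-SVP. Which new bond has come further? C9-C8 stands at 34% of its change in bond order at the transition state, and C3-O7 stands at 14% of its change in bond order. Along the path C9-C8 changes before C3-O7. Of the bonds already present, the saddle point has C8-O7 with a bond order of 1.57 at the transition state and N4-C3 with a bond order of 1.61.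

Where on the path does this saddle point lie? The two forming bonds have made 24% of their change in bond order on average, and this is an early transition state.

Which partner gives electrons to the other? Partner A has given up 0.31 e of charge at the transition state, and partner B has taken up 0.31 e of charge at the transition state.

Energies enter from here on, and unless something else is named, barriers are counted from the separated molecules and given in electronic energy with zero-point energy, in the gas phase, at ωB97M-V/def2-TZVP//B3LYP-D3(BJ)/def2-SVP. For the orbitals of the two partners, the gap from the HOMO of partner A to the LUMO of partner B at B3LYP-D3(BJ)/def2-SVP, 4.2 eV, is smaller than the gap from the HOMO of partner B to the LUMO of partner A at B3LYP-D3(BJ)/def2-SVP, 7.3 eV.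

What does it cost to bend each partner into shape? Here the electronic distortion energy of partner A at B3LYP-D3(BJ)/def2-SVP in the gas phase, 8.8 kcal/mol, and that of partner B, 9.5 kcal/mol, are about the same. Against that cost stands an electronic interaction energy of -22.9 kcal/mol between the two distorted partners at the transition state at B3LYP-D3(BJ)/def2-SVP in the gas phase.

How high is the barrier? The calculation arrives at a barrier that comes to -1.8 kcal/mol above the separated molecules, in electronic energy with zero-point energy at ωB97M-V/def2-TZVP//B3LYP-D3(BJ)/def2-SVP in the gas phase. Beside it stands a barrier that comes to 2.9 kcal/mol above the complex of the two partners, in electronic energy with zero-point energy at ωB97M-V/def2-TZVP//B3LYP-D3(BJ)/def2-SVP in the gas phase.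

Counted from the separated molecules this barrier is negative: the two first bind to a complex 4.7 kcal/mol below them, and the saddle point still lies below where they started.

Where does the step end? Its close comes with a -56.2 kcal/mol reaction energy between the separate, relaxed molecules of the two sides, in electronic energy with zero-point energy at ωB97M-V/def2-TZVP//B3LYP-D3(BJ)/def2-SVP in the gas phase.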